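Before any number is believed, it pays to see what the drawing alone settles. The diene `F[C:2]([CH:7]=[CH2:8])=[CH2:5]` carries a fluorine atom on C2, an inner carbon of its four-carbon chain; its two methylene ends, C5 and C8, bear only hydrogen. The alkene `CO/[CH:3]=[CH:1]/[N+](=O)[O-]` has a methoxy group on C3 and a nitro group on C1, on opposite sides of the double bond. The product `CO[C@@H:3]1[CH2:5][C:2](F)=[CH:7][CH2:8][C@H:1]1[N+](=O)[O-]` is a six-membered ring as drawn, with the methoxy and nitro carbons adjacent.

What has to happen to the bonds? C8-C1 forms and C5-C3 forms. C8-C7, C2-C5 and C1-C3 each drop to a single bond, while C7-C2 rises to a double bond. So the fluorine-bearing C2 ends up next to C5, and C5 is joined to the methoxy carbon C3. At the saddle point the reacting atoms form a ring of six atoms, and the approach is exo. The saddle point and the minima on both sides were optimised at B3LYP-D3(BJ)/def2-SVP; each other level named below is a single point on those geometries.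

How high is the barrier, and how does the number depend on the level chosen? A convention is needed before anything is quoted: energies are given in electronic energy at B3LYP-D3(BJ)/def2-SVP in the gas phase, unless something else is named, and a barrier is counted from the separated molecules.

At the geometry's own level the calculation finds a 16.1 kcal/mol barrier in electronic energy above the separated molecules at B3LYP-D3(BJ)/def2-SVP in the gas phase. What does the same method with another basis set return? The single points give a 20.5 kcal/mol barrier in electronic energy above the separated molecules at B3LYP-D3(BJ)/def2-TZVP//B3LYP-D3(BJ)/def2-SVP in the gas phase. And the next level? Here the step has a 19.4 kcal/mol barrier in electronic energy above the separated molecules at M06-2X/6-311+G(d,p)//B3LYP-D3(BJ)/def2-SVP in the gas phase. The remaining level yields a 17.4 kcal/mol barrier in electronic energy above the separated molecules at PBE0-D3(BJ)/def2-TZVP//B3LYP-D3(BJ)/def2-SVP in the gas phase.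

What about the energy of the reaction as a whole? The optimisation level assigns the step a reaction energy of -42.4 kcal/mol in electronic energy between the separate, relaxed molecules of the two sides at B3LYP-D3(BJ)/def2-SVP in the gas phase. In the same order of levels come a reaction energy of -35.3 kcal/mol in electronic energy between the separate, relaxed molecules of the two sides at B3LYP-D3(BJ)/def2-TZVP//B3LYP-D3(BJ)/def2-SVP in the gas phase, then a reaction energy of -45.4 kcal/mol in electronic energy between the separate, relaxed molecules of the two sides at M06-2X/6-311+G(d,p)//B3LYP-D3(BJ)/def2-SVP in the gas phase. The list closes with a reaction energy of -46.2 kcal/mol in electronic energy between the separate, relaxed molecules of the two sides at PBE0-D3(BJ)/def2-TZVP//B3LYP-D3(BJ)/def2-SVP in the gas phase.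

Which way, and by how much, does each level differ from the starting one for the barrier? Going from B3LYP-D3(BJ)/def2-SVP to B3LYP-D3(BJ)/def2-TZVP//B3LYP-D3(BJ)/def2-SVP, in electronic energy in the gas phase, raises the barrier, counted from the separated molecules, by 4.4 kcal/mol. Going from B3LYP-D3(BJ)/def2-SVP to M06-2X/6-311+G(d,p)//B3LYP-D3(BJ)/def2-SVP, in electronic energy in the gas phase, raises the barrier, counted from the separated molecules, by 3.3 kcal/mol. Going from B3LYP-D3(BJ)/def2-SVP to PBE0-D3(BJ)/def2-TZVP//B3LYP-D3(BJ)/def2-SVP, in electronic energy in the gas phase, raises the barrier, counted from the separated molecules, by 1.3 kcal/mol.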